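Which groups sit on or next to the reacting atoms? The step is drawn as `CC[N+:5](=[CH2:1])[C-:4](C#N)[C:7](C1CCCC1)=[O:8]>>CC[N:5]1[CH2:1][O:8][C:7](C2CCCC2)=[C:4]1C#N`.

The step drawn here, read from left to right, is a ring closure of an acyl azomethine ylide to a 4-oxazoline.

C1 is a bare methylene end, joined by a double bond to N5 in the reactant `[CH2:1]=[N+:5](CC)[C-:4](C#N)[C:7](=[O:8])C1CCCC1`. The ethyl group stands on N5. The cyano group stands on C4. C7 is a carbonyl carbon, and the cyclopentyl ring stands on it. O8 is the carbonyl oxygen.

What are the two molecules? The reactant carries a formal plus charge on N5 and a formal minus charge on C4, and the chain C1, N5, C4, C7, O8 is open at both ends. The product `CCN1COC(C2CCCC2)=C1C#N` carries no formal charge, and its new ring has five members.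

Which bond is new? C1-O8 forms, and it joins the two ends of that chain. The drawing breaks no bond outright.

What becomes of the multiple bonds along the chain? C7-O8 drops to a single bond. N5-C1 drops to a single bond. C4-C7 rises to a double bond. The cyano group and the cyclopentyl ring now stand on the two ends of that double bond.

In this class one molecule becomes another; both reaction energies are taken between the reactant and the product, each at its lowest located minimum, the reactant side's energy being taken off the product side's; everything here is at B3LYP-D3(BJ)/def2-SVP in the gas phase, the geometries and harmonic frequencies too; 298.15 K, every species an ideal gas at 1 atm; the entropy term means minus the temperature times the entropy of the product side less that of the reactant side, so lost entropy shows as a plus.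

A correction of +1.1 kcal/mol leads from this step's reaction energy of -2.5 kcal/mol in electronic energy to -1.4 kcal/mol in free energy.

+0.4 kcal/mol is the entropy term by itself: with the count of molecules unchanged, translation carries over and rotation nearly so; zero-point energy and thermal enthalpy make up the other +0.7 kcal/mol of the correction.

Taking every class together, over 17,607 computed steps in which one molecule becomes another, none larger than 26 non-hydrogen atoms, the corrections centre on a median of +0.1 kcal/mol, with four in five between -1.6 kcal/mol and +3.1 kcal/mol; for a step whose class is not counted, that gives the rule by the count of molecules: the electronic reaction energy as it stands, margin 3.0 kcal/mol.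

Taken by itself, this class has 55 counted steps with a median correction of +1.3 kcal/mol, and +0.8 kcal/mol to +1.8 kcal/mol holds four in five; this step lies inside that range.

The class's own rule puts the reaction energy in free energy of a further step of the class at its electronic reaction energy plus 1.3 kcal/mol, margin 0.5 kcal/mol (how far that range reaches from its median: at least four in five of the counted steps stay within that margin); the two margins come from how far the corrections scatter; the error of the level itself is in neither.

On this step the rule by the count of molecules adds nothing: -2.5 kcal/mol against -1.4 kcal/mol computed, 1.1 kcal/mol apart, inside the count's margin of 3.0 kcal/mol.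

With the class known, -2.5 kcal/mol plus 1.3 kcal/mol comes to -1.2 kcal/mol, which leaves 0.2 kcal/mol to the computed -1.4 kcal/mol, inside the class's margin of 0.5 kcal/mol; on this step the class's rule is the closer of the two.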